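`CC[C:5](C(=O)OC)=[N+:9]=[N-:6].FC(F)[C:4]#[CH:7]>>CC[C@:5]1(C(=O)OC)[N:9]=[N:6][C:4](C(F)F)=[CH:7]1`

`COC(=O)[C:5](S(C)(=O)=O)=[N+:9]=[N-:6].FC(F)[C:4]#[CH:7]>>COC(=O)[C@:5]1(S(C)(=O)=O)[N:9]=[N:6][C:4](C(F)F)=[CH:7]1`

Each of the two reactions drawn here, read from left to right, is a 1,3-dipolar cycloaddition of a diazo compound to an alkyne.

Both reactions share one alkyne partner, a terminal alkyne in which C7 carries a hydrogen and C4 carries a difluoromethyl group. Both share the diazo unit as well: C5, N9 and N6 stand in a row, with a formal positive charge on N9 and a formal negative charge on N6. A methyl ester group sits on C5 in each diazo compound. The new bonds are also common to both members. C5-C7 forms between the diazo carbon and the terminal alkyne carbon, and N6-C4 forms between the outer nitrogen and the carbon bearing the difluoromethyl group. No bond breaks. C7-C4 is a triple bond on the left of the arrow and a double bond on the right, and as drawn C5-N9 drops to a single bond.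

The one group that is changed is the other substituent on C5: an ethyl group, bonded through carbon, in the ethyl member, and a methylsulfonyl group, bonded through sulfur, in the methylsulfonyl member. It stands directly on C5, an atom that gains a bond in the reaction. Each product is an uncharged ring of five atoms, C5, N9, N6, C4 and C7, with one double bond between the two nitrogens and one between C4 and C7. In it, C5 has four single bonds and carries the ester group and the varied group.

Two barriers that lie 1.0 kcal/mol or less apart count as too close to call; each structure is the one optimised at B3LYP-D3(BJ)/def2-SVP, whatever the level of its energy; the numbers compared are electronic energies in the gas phase; for either member a barrier is the height above the separated molecules.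

At B3LYP/def2-SVP the calculation gives 17.5 kcal/mol for the ethyl member and 21.5 kcal/mol for the methylsulfonyl member: the two lie 4.0 kcal/mol apart, and the ethyl member has the lower barrier.

At B3LYP-D3(BJ)/def2-SVP the barrier is 10.5 kcal/mol for the ethyl member and 13.6 kcal/mol for the methylsulfonyl member; the gap is 3.1 kcal/mol, and the lower barrier is the ethyl member's.

Between B3LYP/def2-SVP and B3LYP-D3(BJ)/def2-SVP the two barriers move by -7.0 kcal/mol (the ethyl member) and -7.9 kcal/mol (the methylsulfonyl member); the gap between the two, counted as the methylsulfonyl member's barrier less the ethyl member's, changes from +4.0 kcal/mol to +3.1 kcal/mol, by 0.9 kcal/mol.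

Across 560 counted pairs of 484 reactions in this class, by size, the median move is 6.9 kcal/mol for a barrier and 0.7 kcal/mol for a gap, and eight gaps of ten move by 1.8 kcal/mol or less; of the 401 pairs with a called gap at B3LYP/def2-SVP the order is the same at B3LYP-D3(BJ)/def2-SVP for 318, the other way round for 18 and too close to call for 65; this pair is among those counted.

With a further pair of the class in view, the estimate of the gap at B3LYP-D3(BJ)/def2-SVP is the gap at B3LYP/def2-SVP, to within 1.8 kcal/mol in eight cases of ten; a single barrier is another matter: its median move, 6.9 kcal/mol, is at least twice the gap's, 0.7 kcal/mol; the 1.8 kcal/mol comes from the spread of the gaps' moves and says nothing of the error of either level.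

This pair's own move of the gap, 0.9 kcal/mol, lies within the 1.8 kcal/mol that covers eight cases of ten; the ethyl member has the lower barrier at B3LYP/def2-SVP and at B3LYP-D3(BJ)/def2-SVP alike: the order holds.

How often such an estimate holds was counted on some computed cases of the class; for further cases it may hold less often.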